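`C/[C:8](CC#N)=[S+:5]\[O-:2].N#C[C:6]#[C:3]C#N`

What can be read off the drawings before anything is computed? In both members a carbon, C8, is doubly bonded to a positively charged sulfur, S5, which carries a negatively charged oxygen, O2. The partner in both is the alkyne `N#C[C:6]#[C:3]C#N`, with a cyano group on each of its two triple-bonded carbons, C6 and C3. C8 bears a methyl group in both members, and its other group is the one that varies: cyanomethyl in `C/[C:8](CC#N)=[S+:5]\[O-:2]`, ethyl in `CC/[C:8](C)=[S+:5]/[O-:2]`. Two new bonds, C8-C6 and O2-C3, close the five-membered ring of `C[C@:8]1(CC#N)[S:5][O:2][C:3](C#N)=[C:6]1C#N`. The change sits directly on C8, an atom that gains a bond. The cyano group of the cyanomethyl member stands one carbon away from C8.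

What would one expect from the structures alone? The forecaster reasoned that an alkyne bearing two cyano groups would be an electron-poor partner and that the height of the filled orbital of the sulfur unit would govern the pairing. It reasoned that the ethyl group would push density toward C8 and raise that orbital. It expected the cyano group to pull density away and lower the orbital. The forecaster judged that the two groups would be nearly the same size at C8. The forecaster concluded that the ethyl member would have the lower barrier; it reasoned that the distance of the nitrile from C8 would keep the gap in check.

Unless something else is named, an energy here is an electronic energy at ωB97M-V/def2-TZVP on geometries from B3LYP-D3(BJ)/def2-SVP in the gas phase, and a barrier is counted from the separated molecules. On the direction of the effect: the blind forecast that the ethyl member would have the lower barrier holds: the barrier in electronic energy above the separated molecules at ωB97M-V/def2-TZVP//B3LYP-D3(BJ)/def2-SVP in the gas phase for the cyanomethyl member, 19.3 kcal/mol, is higher than that for the ethyl member, 16.2 kcal/mol. The blind forecast of 2.0 kcal/mol for the gap by which the ethyl member would lie below the other, both barriers taken in electronic energy above the separated molecules at ωB97M-V/def2-TZVP//B3LYP-D3(BJ)/def2-SVP in the gas phase, came out 1.1 kcal/mol too small, which counts as a hit. In the calculation, the barrier in electronic energy above the separated molecules at ωB97M-V/def2-TZVP//B3LYP-D3(BJ)/def2-SVP in the gas phase of the ethyl member lies 3.1 kcal/mol below that of the cyanomethyl member.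

A sceptic asks next how far this hangs on the method. The barrier in electronic energy above the separated molecules at B3LYP-D3(BJ)/def2-SVP in the gas phase for the cyanomethyl member, 10.3 kcal/mol, is higher than that for the ethyl member, 6.9 kcal/mol.

What has to be known about the transition states? The varied group sits on C8, and the bond to ask about next is the one that grows from that atom. C8-C6 at the transition state of the ethyl member, 2.54 Å, is longer than that bond at the transition state of the cyanomethyl member, 2.44 Å. And the bond at the other end of the unit? O2-C3 at the transition state of the ethyl member, 1.81 Å, is shorter than that bond at the transition state of the cyanomethyl member, 1.87 Å.

Lengths alone leave a question open: how far have the bonds come in electronic terms? By bond order is meant the Wiberg bond order in the IAO basis, at B3LYP-D3(BJ)/def2-SVP. The mean share of their change in bond order that the two forming bonds have made at the transition state of the cyanomethyl member, 32%, and that at the transition state of the ethyl member, 31%, are about the same. How evenly do the two bonds change? The synchronicity at the transition state of the cyanomethyl member, 0.78, is larger than that at the transition state of the ethyl member, 0.66. Where on the path do the two saddle points stand? The transition state is early in both members.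

Where does the step end? The cyanomethyl member ends with a reaction energy of -51.4 kcal/mol in electronic energy between the separate, relaxed molecules of the two sides at ωB97M-V/def2-TZVP//B3LYP-D3(BJ)/def2-SVP in the gas phase for the cyanomethyl member. The ethyl member ends with a reaction energy of -52.4 kcal/mol in electronic energy between the separate, relaxed molecules of the two sides at ωB97M-V/def2-TZVP//B3LYP-D3(BJ)/def2-SVP in the gas phase for the ethyl member.

Does the C8-C6 distance at the transition state go along with the barrier in this pair?

In this pair the lower barrier in electronic energy above the separated molecules at ωB97M-V/def2-TZVP//B3LYP-D3(BJ)/def2-SVP in the gas phase goes with the longer C8-C6 distance at the transition state.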